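`C=N[N+:9]([C:4](=[CH2:2])[CH2-:3])=[CH2:7]`

The forecaster's first thought would have been of charge: it pictured a plus on N9 and a minus spread over the three carbons C2, C4 and C3. I start where it started, at the drawing, `C=N[N+:9]([C:4](=[CH2:2])[CH2-:3])=[CH2:7]`. N9 carries the formal positive charge and is doubly bonded to C7. C4 sits on N9 and holds two methylene ends, C2 and C3. C3 carries the formal negative charge. The products are `C=N[N:9]=[CH2:7]` and `[CH2:2]=[C:4]=[CH2:3]`. Both are drawn neutral. Only one bond has to go: N9-C4 breaks.

Now the forecaster's chain of thought. The forecaster reasoned that the electron pair of the breaking bond would stay on nitrogen. It reasoned that the carbon fragment would push its excess electrons toward the central carbon. The forecaster thought that cancelling the separated charges should give a strong driving force with no solvent around. It reasoned that the electron shifts were already prepared in the starting structure, so the transition state should come early. The breaking bond was expected to be stretched only slightly at that point. The forecaster assumed that some cost would remain from losing the conjugation between the two fragments before the new double bonds were complete. From that it guessed a barrier that would still need a push.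

I turn to the geometry. The calculation gives N9-C4 measuring 1.47 Å at the reactant end of the path. At the saddle point it gives N9-C4 measuring 1.75 Å at the transition state. On this length: the forecast of 1.95 Å for N9-C4 came out 0.20 Å too long. The saddle point itself shows a single imaginary frequency of 431i cm-1.

Next I ask how far the electrons have moved. A word on conventions: the charges are IAO charges and the bond orders are of Wiberg's kind, in the IAO basis, at B3LYP-D3(BJ)/def2-SVP. The calculation gives an N9-C4 bond order of 0.55 at the transition state. The carbon fragment shows a C3-C4 bond order of 1.56 and a C2-C4 bond order of 1.76. On the nitrogen side I find a C7-N9 bond order of 1.73. I also check the charges on the two atoms that part. The calculation has N9 with a charge of 0.10 e at the reactant end of the path and N9 with a charge of 0.06 e at the transition state. For the carbon it has C4 with a charge of 0.08 e at the reactant end of the path and C4 with a charge of 0.09 e at the transition state.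

How far along is the breaking bond? By the calculation, N9-C4 has made 39% of its change in bond order. As for the course of the path, the path runs in one stage. On the position of the saddle point: the blind forecast that the transition state would be early holds: this is an early transition state.

Now I need energies, and the convention goes before them: the level is ωB97M-V/def2-TZVP//B3LYP-D3(BJ)/def2-SVP in the gas phase and the energies are given in electronic energy, unless something else is named; a barrier is counted from the minimum at the reactant end of the path. I take the whole step, end to end. The calculation gives a reaction energy in electronic energy between the minima at the two ends of the path at ωB97M-V/def2-TZVP//B3LYP-D3(BJ)/def2-SVP in the gas phase that comes to -28.8 kcal/mol. What remains is the climb. The calculation gives a barrier of 3.7 kcal/mol in electronic energy above the minimum at the reactant end of the path at ωB97M-V/def2-TZVP//B3LYP-D3(BJ)/def2-SVP in the gas phase. On the barrier: the blind forecast of 12.0 kcal/mol for the barrier in electronic energy above the minimum at the reactant end of the path at ωB97M-V/def2-TZVP//B3LYP-D3(BJ)/def2-SVP in the gas phase came out 8.3 kcal/mol too high.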